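`CCC(=O)c1cc[c:7]([O:1]/[C:9](C(F)(F)F)=[N:6]/C)cc1`

Start with what hangs on the reacting atoms. C9 is the hub: it carries a trifluoromethyl group, a single bond to O1 and a double bond to N6. N6 carries a methyl group and has no other neighbour besides C9. O1 links C9 to C7, and C7 is a ring carbon. The molecule has one six-membered carbon ring. Opposite C7 on that ring sits a propanoyl group, a ketone that stays untouched in this step.

Written out with labels, the reaction is `CCC(=O)c1cc[c:7]([O:1]/[C:9](C(F)(F)F)=[N:6]/C)cc1>>CCC(=O)c1cc[c:7]([N:6](C)[C:9](C(F)(F)F)=[O:1])cc1`.

Now the two sides, one against the other. On the left the ring is attached through oxygen, on the right through nitrogen: it has travelled from one end of the O1-C9-N6 chain to the other. N6 is now bonded to three carbons: the methyl carbon, C7 and C9. O1 has parted from C7 and is bonded to C9 alone, as a carbonyl oxygen, so the product is an amide, with the trifluoroacetyl group and the methyl group both on N6. All of this is one step, with one saddle point between the two minima. C7 has to give up one heteroatom and take up the other, and the two sit on the same C9, one atom apart. No second molecule enters: the ring shifts inside the one molecule. How high is the saddle point for taking C7 across?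

Each number in a solvent rests on single points at the gas-phase geometries, in electronic energy at B3LYP-D3(BJ)/def2-SVP, and is set against the gas phase; the barrier is counted from the minimum at the reactant end of the path; up to 0.5 kcal/mol counts as about the same. The calculation finds a barrier of 41.6 kcal/mol in the gas phase. C9 stays bonded to O1 and N6 on both sides of the step, and the trifluoromethyl group stays on C9. The conductor-like model lowers the barrier by 2.2 kcal/mol in acetonitrile and lowers it by 1.1 kcal/mol in toluene. SMD lowers the barrier by 2.5 kcal/mol in acetonitrile and lowers it by 1.4 kcal/mol in toluene. For each solvent the two continuum models, the conductor-like one and SMD, give barriers within 0.5 kcal/mol of each other. The methyl group stays on N6 throughout the step. The charges are IAO charges. The labelled atoms are C7, the ring carbon; O1, the oxygen; N6, the nitrogen carrying the methyl group; and C9, the carbon carrying the trifluoromethyl group: C7-N6 forms, C7-O1 breaks, O1-C9 rises to a double bond and C9-N6 drops to a single bond. The labelled atoms bear about as much charge, whatever its sign, at the transition state as at the reactant end of the path. In every 100 steps computed alike whose labelled atoms bear about as much charge, signs aside, at the transition state, acetonitrile in the conductor-like model lowers the barrier in 46, raises it in 18 and leaves it about the same in 36: this step belongs to the 46 with the lower barrier; in SMD acetonitrile lowers this step's barrier.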